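Start with the groups on the reacting atoms, as drawn in `Br[C:8]#[N+:1][O-:2].COC(=O)[C:9]#[C:3]C(C)(C)C>>COC(=O)[c:9]1[c:8](Br)[n:1][o:2][c:3]1C(C)(C)C`. As drawn, from left to right, this step is a 1,3-dipolar cycloaddition of a nitrile oxide to an alkyne. In `[O-:2][N+:1]#[C:8]Br`, C8 carries a bromine atom and has a triple bond to N1. N1 bears the formal positive charge and O2 the formal negative charge, and that short chain of three atoms plus the bromine is the whole molecule. In `COC(=O)[C:9]#[C:3]C(C)(C)C`, the triple bond runs between C9 and C3. C9 carries a methyl ester group, attached through its carbonyl carbon. C3 carries a tert-butyl group, attached through a carbon that holds three methyl groups. Two bonds form: C8-C9 joins the bromine-bearing carbon to the ester-bearing carbon, and O2-C3 joins the oxygen to the carbon with the tert-butyl group. C8-N1 drops to a double bond, and C9-C3 drops to a double bond. What is new in `COC(=O)[c:9]1[c:8](Br)[n:1][o:2][c:3]1C(C)(C)C` is a five-membered ring with N1 and O2 as neighbours, in which C8 bears the bromine, C9 the ester group and C3 the tert-butyl group. Geometries from B3LYP-D3(BJ)/def2-SVP; on them electronic energies in the gas phase, barriers from the separated molecules. Between B3LYP/def2-SVP and B3LYP-D3(BJ)/def2-SVP this step's barrier moves by -8.3 kcal/mol: from 13.2 kcal/mol to 4.9 kcal/mol. That move has a median of -6.9 kcal/mol in its class (138 steps computed alike) and runs from -8.5 kcal/mol to -5.2 kcal/mol in eight of ten: this step lies inside that span. What carries over to a next step computed alike is the barrier at B3LYP/def2-SVP plus the class's median, with an allowance of 1.7 kcal/mol, as an estimate of the barrier at B3LYP-D3(BJ)/def2-SVP: in the class itself that held for eight of ten or more of the steps. On this step itself the barrier at B3LYP/def2-SVP lies 8.3 kcal/mol from the one at B3LYP-D3(BJ)/def2-SVP; the median added brings it to 6.3 kcal/mol, 1.4 kcal/mol away: within the allowance. This step is one of the 138 steps counted.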